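Which bonds change in the step `CC(n1c2c(cccc2)n(C(=O)[CH:6]=[CH2:2])c1=O)=C.[C:9](F)(F)F>>[CH:6](C(n1c(=O)n(C(C)=C)c2ccccc21)=O)[CH2:2][C:9](F)(F)F`, and how high is its barrier?

C2 is the methylene end of the acryloyl alkene and carries two hydrogens. Its alkene partner C6 carries one hydrogen and the carbonyl group. The carbon of that carbonyl group is bonded to a nitrogen of a five-membered ring. That ring is fused to a benzene ring and holds a second carbonyl group, and its other nitrogen bears an isopropenyl group. C9 carries three fluorine atoms and the unpaired electron. As drawn, the step is an attack of a carbon radical on the methylene carbon of an alkene that bears a carbonyl group.

One new bond forms, C2-C9. C2-C6 becomes a single bond, and the product is drawn with the unpaired electron on C6, next to the carbonyl group. The isopropenyl group keeps its double bond on both sides of the arrow.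

What distance separates C2 and C9 at the saddle, and how does C2-C6 look in that structure? The computed saddle point shows C2-C9 measuring 2.43 Å at the saddle and C2-C6 at 1.34 Å at the saddle point. Beside these stands C2-C6 at 1.33 Å at the start of the path. The other side of the arrow shows C2-C6 at 1.49 Å at the product end of the path and C2-C9 at 1.52 Å at the product end.

How high does the barrier lie, and where does the step finish? For the energies, numbers mean gas-phase free energy (low modes after Grimme, at 298 K and 1 atm), measured from the partners' complex. OrbMol v2 (a neural network potential) provided both energies and geometries. This addition has a barrier of 3.3 kcal/mol. The calculation also yields a reaction energy of -37.1 kcal/mol from the first minimum to the last. The start is one located arrangement of the partners, in one conformer, which need not be the lowest. The potential was built to copy ωB97M-V in def2-TZVPD.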